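`CC[N+:8]([B-:2](F)(F)[CH2:9][CH:5]=[CH2:3])=[C:6](C)C`

Student: Which bonds have to be made and broken in this step, and what does the calculation find for its barrier?

Tutor: The bond to be made is C3-C6 and the bond to be broken is C9-B2, as the drawn reaction shows: `CC[N+:8]([B-:2](F)(F)[CH2:9][CH:5]=[CH2:3])=[C:6](C)C>>CC[N:8]([B:2](F)F)[C:6](C)(C)[CH2:3][CH:5]=[CH2:9]`. The step drawn here, read from left to right, is a transfer of the allyl group from boron to the imine carbon within the adduct of an allylborane with an imine, over a ring of six, giving an aminoborane. Take the adduct atom by atom. B2 carries a formal negative charge and has four neighbours: two fluorines, the methylene carbon C9 of the allyl group, and N8. N8 carries a formal positive charge and has an ethyl group, B2 and a double bond to C6. C6 bears two methyl groups. Along the allyl group, C9 has a single bond to C5, and C5 has a double bond to the terminal methylene carbon C3. In the allyl group, C5-C9 rises to a double bond and C3-C5 drops to a single bond. N8-C6 drops to a single bond. In the aminoborane no formal charge remains: B2 has three neighbours, two fluorines and N8, and C6 has four, the two methyl groups, N8 and C3. C9 is now the terminal methylene carbon.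

Barriers are told in electronic energy, at B3LYP-D3(BJ)/def2-SVP; the structures are the gas-phase ones throughout, and a solvent model is laid on them in single-point calculations; barriers are heights above the reactant at its lowest located minimum. This step's numbers are for its boat transition state, which lies above the chair. The barrier of this step is 20.7 kcal/mol in the gas phase, 22.8 kcal/mol in a conductor-like polarizable continuum model of toluene, and the shift is +2.1 kcal/mol. With 81 steps of this class counted, eight of ten shifts lie from +0.5 kcal/mol to +1.8 kcal/mol, around a median of +1.2 kcal/mol; this step is one of the counted; it lies above that span. Turning to a further step of this class, to get the barrier in the conductor-like model of toluene, add 1.2 kcal/mol to the one in the gas phase, plus or minus 0.7 kcal/mol, the farthest that the span runs from its median; the margin takes up the spread of the shift: how near a continuum model comes to a real solvent is another matter; at 0.7 kcal/mol the margin is over half of the median's 1.2 kcal/mol: the rule says which way the barrier shifts rather than how far. Carried out on this step, the rule gives 20.7 kcal/mol plus 1.2 kcal/mol, that is 21.9 kcal/mol; the calculation in the conductor-like model of toluene gives 22.8 kcal/mol; the two lie 0.9 kcal/mol apart, outside the margin; without the 1.2 kcal/mol of the rule the gap is 2.1 kcal/mol.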